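Before anything is claimed, read the drawing: `COC(OC)[C:7]1([C:9](=[O:2])[N-:1][Br:8])CC1>>COC(OC)[C:7]1([N:1]=[C:9]=[O:2])CC1.[Br-:8]`. C7 is a carbon of a three-membered ring. It carries a carbon with two methoxy groups, and it carries the carbonyl carbon C9. C9 is double-bonded to O2 and single-bonded to N1, and N1 holds both the formal negative charge and the bromine Br8.

As drawn, from left to right, this step is a Hofmann rearrangement of an N-haloamide anion to an isocyanate and a halide ion.

What has to change? C7-N1 forms, C7-C9 breaks and N1-Br8 breaks, and bromide leaves as a free ion. C9-N1 rises to a double bond. The drawing leaves two matters open. Is there an intermediate on the way, and, if there is none, does one of these bonds move ahead of the others?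

The first matter can be settled directly: the path has a single stage. The saddle point carries a single imaginary frequency of 467i cm-1.

What do its distances mean without a baseline? The two breaking bonds start with a C7-C9 distance of 1.54 Å at the reactant end of the path and an N1-Br8 distance of 1.95 Å. The new bond ends with a C7-N1 distance of 1.42 Å at the product end of the path. The optimised saddle point has lengths of 1.99 Å for C7-N1 and 1.67 Å for C7-C9 and 2.57 Å for N1-Br8 at the transition state.

Distances of different bonds are hard to compare, so how far has each bond come on a common scale? The charges are IAO charges and the bond orders are of Wiberg's kind, in the IAO basis, at B3LYP-D3(BJ)/ma-def2-SVP (with p functions on hydrogen). C7-N1 has covered 30% of the way to its product bond order at the transition state, C7-C9 has covered 34% of the way to its product bond order, and N1-Br8 has covered 66% of the way to its product bond order. Which of the two breaking bonds keeps the stronger link at this point? The bond order of C7-C9 at the transition state, 0.61, is larger than that of N1-Br8, 0.31. Where does the saddle point lie between the two ends? On average the three forming and breaking bonds stand at 43% of their change in bond order at the transition state, and this is a central transition state.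

Does the bromine start to leave in advance of the carbon shift? Along the path N1-Br8 changes before C7-N1, and along the path C7-C9 lags behind N1-Br8.

Which atom takes up the electrons as the bromine departs? The anion starts with a charge of -0.09 e on Br8 at the reactant end of the path and a charge of -0.58 e on N1. The transition state carries a charge of -0.72 e on Br8 at the transition state and a charge of -0.34 e on N1.

What remains is the cost of the pass and the place where the step ends. Here the level is ωB97M-V/def2-TZVP//B3LYP-D3(BJ)/ma-def2-SVP (with p functions on hydrogen) in a conductor-like polarizable continuum model of water, energies are told in electronic energy and a barrier is measured from the minimum at the reactant end of the path, save where something else is named; the geometries were optimised in that medium too. Crossing the saddle point takes a barrier that comes to 19.8 kcal/mol above the minimum at the reactant end of the path, in electronic energy at ωB97M-V/def2-TZVP//B3LYP-D3(BJ)/ma-def2-SVP (with p functions on hydrogen) in a conductor-like polarizable continuum model of water. The step closes with a -41.2 kcal/mol reaction energy between the minima at the two ends of the path, in electronic energy at ωB97M-V/def2-TZVP//B3LYP-D3(BJ)/ma-def2-SVP (with p functions on hydrogen) in a conductor-like polarizable continuum model of water.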